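`Cl[C:7]([CH:4]=[CH2:1])=[CH2:3].COC(=O)[C:9](SC)=[CH2:5]`

The bonds change within a ring of six atoms at the saddle point: C1, C4, C7 and C3 of the diene `C=CC(=C)Cl`, and C5 and C9 of the alkene `C=C(SC)C(=O)OC`. With labels the step reads `Cl[C:7]([CH:4]=[CH2:1])=[CH2:3].COC(=O)[C:9](SC)=[CH2:5]>>COC(=O)[C@:9]1(SC)[CH2:1][CH:4]=[C:7](Cl)[CH2:3][CH2:5]1`. In the diene, C7 bears the chlorine atom and is joined to C4 and to the methylene end C3, while C4 is joined to the methylene end C1. In the alkene, C9 bears the methylthio group and the methyl ester group, and C5 is a methylene end. Two bonds form, C1-C9 and C3-C5. C1-C4 drops to a single bond, C7-C3 drops to a single bond and C9-C5 drops to a single bond, while C4-C7 rises to a double bond. The product `COC(=O)[C@:9]1(SC)[CH2:1][CH:4]=[C:7](Cl)[CH2:3][CH2:5]1` is a cyclohexene in which C9 has become a stereocentre with four different neighbours. The diene reacts in its s-cis form, and the approach located is the endo one.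

The saddle point, the two reactants and the product were each optimised at B3LYP-D3(BJ)/def2-SVP in the gas phase. Every other level of theory enters as a single point on those structures. How high is the barrier at the level of the geometries? What does each of the other levels give for it, and how many kilocalories per mole lie between one answer and another?

A convention comes before any energy: unless something else is named, an energy here is an electronic energy at B3LYP-D3(BJ)/def2-SVP in the gas phase, and a barrier is counted from the separated molecules. On this footing the optimisation level yields a barrier of 11.1 kcal/mol in electronic energy above the separated molecules at B3LYP-D3(BJ)/def2-SVP in the gas phase. The levels are then taken name by name. Leaving the basis set in place, the single point affords a barrier of 21.3 kcal/mol in electronic energy above the separated molecules at B3LYP/def2-SVP//B3LYP-D3(BJ)/def2-SVP in the gas phase. With the second basis set the result is a barrier of 21.2 kcal/mol in electronic energy above the separated molecules at B3LYP/6-31G(d)//B3LYP-D3(BJ)/def2-SVP in the gas phase. Next comes a barrier of 16.9 kcal/mol in electronic energy above the separated molecules at M06-2X/6-311+G(d,p)//B3LYP-D3(BJ)/def2-SVP in the gas phase. Its companion level returns a barrier of 18.9 kcal/mol in electronic energy above the separated molecules at M06-2X/def2-TZVP//B3LYP-D3(BJ)/def2-SVP in the gas phase. The remaining level supplies a barrier of 9.3 kcal/mol in electronic energy above the separated molecules at PBE0-D3(BJ)/def2-SVP//B3LYP-D3(BJ)/def2-SVP in the gas phase.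

The reaction energy is treated in the same way. For the geometries' own level the calculation finds a reaction energy of -47.5 kcal/mol in electronic energy between the separate, relaxed molecules of the two sides at B3LYP-D3(BJ)/def2-SVP in the gas phase. The single points contribute a reaction energy of -37.4 kcal/mol in electronic energy between the separate, relaxed molecules of the two sides at B3LYP/def2-SVP//B3LYP-D3(BJ)/def2-SVP in the gas phase. Then there is a reaction energy of -37.6 kcal/mol in electronic energy between the separate, relaxed molecules of the two sides at B3LYP/6-31G(d)//B3LYP-D3(BJ)/def2-SVP in the gas phase. The following entry is a reaction energy of -48.8 kcal/mol in electronic energy between the separate, relaxed molecules of the two sides at M06-2X/6-311+G(d,p)//B3LYP-D3(BJ)/def2-SVP in the gas phase. Beside it stands a reaction energy of -45.4 kcal/mol in electronic energy between the separate, relaxed molecules of the two sides at M06-2X/def2-TZVP//B3LYP-D3(BJ)/def2-SVP in the gas phase. The series closes with a reaction energy of -57.5 kcal/mol in electronic energy between the separate, relaxed molecules of the two sides at PBE0-D3(BJ)/def2-SVP//B3LYP-D3(BJ)/def2-SVP in the gas phase.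

The shifts of the barrier against the geometries' own level come in the same order. In electronic energy in the gas phase, the change from B3LYP-D3(BJ)/def2-SVP to B3LYP/def2-SVP//B3LYP-D3(BJ)/def2-SVP raises the barrier, counted from the separated molecules, by 10.2 kcal/mol. In electronic energy in the gas phase, the change from B3LYP-D3(BJ)/def2-SVP to B3LYP/6-31G(d)//B3LYP-D3(BJ)/def2-SVP raises the barrier, counted from the separated molecules, by 10.1 kcal/mol. In electronic energy in the gas phase, the change from B3LYP-D3(BJ)/def2-SVP to M06-2X/6-311+G(d,p)//B3LYP-D3(BJ)/def2-SVP raises the barrier, counted from the separated molecules, by 5.8 kcal/mol. In electronic energy in the gas phase, the change from B3LYP-D3(BJ)/def2-SVP to M06-2X/def2-TZVP//B3LYP-D3(BJ)/def2-SVP raises the barrier, counted from the separated molecules, by 7.8 kcal/mol. In electronic energy in the gas phase, the change from B3LYP-D3(BJ)/def2-SVP to PBE0-D3(BJ)/def2-SVP//B3LYP-D3(BJ)/def2-SVP lowers the barrier, counted from the separated molecules, by 1.7 kcal/mol.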